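`C[C:2]#[N+:1][S-:4].CO[CH:7]=[CH2:6]>>CO[C@H:7]1[S:4][N:1]=[C:2](C)[CH2:6]1`

`[CH:2]#[N+:1][S-:4].CO[CH:7]=[CH2:6]>>CO[C@H:7]1[S:4][N:1]=[CH:2][CH2:6]1`

Read from left to right, both reactions drawn here are of one class: each is a 1,3-dipolar cycloaddition of a nitrile sulfide to an alkene.

One change separates the two: the methyl member has a methyl group on C2 where the hydrogen member has a hydrogen. The rest of the drawings is identical. C2 is the nitrile carbon of the dipole, bonded to N1, which carries the formal positive charge; N1 is bonded to S4, the terminal atom, which carries the formal negative charge. The partner in both members is methyl vinyl ether, with its methoxy group on C7 and C6 as the methylene end. In both members C2-C6 forms and S4-C7 forms, and no bond breaks as drawn. C6-C7 drops to a single bond, and C2-N1, drawn triple in the dipole, is drawn double in the product. The varied group sits directly on an atom that receives a new bond. Each product is a five-membered ring of sulfur, nitrogen and three carbons, with the methoxy group on the ring carbon bonded to sulfur.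

A gap is called only where it is larger than 1.0 kcal/mol; for either member a barrier is the height above the separated molecules; both levels use one set of geometries, optimised at B3LYP-D3(BJ)/def2-SVP; the kind of energy and the medium stay the same throughout: electronic energy, in the gas phase. For the methyl member the barrier at B3LYP/def2-SVP is 10.1 kcal/mol, for the hydrogen member it is 7.7 kcal/mol: the two lie 2.4 kcal/mol apart, and the hydrogen member has the lower barrier. At B3LYP-D3(BJ)/def2-SVP one finds a barrier of 3.8 kcal/mol for the methyl member and of 2.6 kcal/mol for the hydrogen member; between the two lies a gap of 1.2 kcal/mol, the hydrogen member being the lower. Going from B3LYP/def2-SVP to B3LYP-D3(BJ)/def2-SVP, the barrier of the methyl member moves by -6.3 kcal/mol, that of the hydrogen member by -5.1 kcal/mol; taken as the hydrogen member's barrier less the methyl member's, the gap is -2.4 kcal/mol at B3LYP/def2-SVP and -1.2 kcal/mol at B3LYP-D3(BJ)/def2-SVP, a move of 1.2 kcal/mol. For the 522 pairs counted in this class, which 364 reactions make up, the median size of a barrier's move is 9.3 kcal/mol, that of a gap's move 0.6 kcal/mol; 1.8 kcal/mol or less is the move of eight gaps in ten; 317 of the pairs have a gap that is called at B3LYP/def2-SVP: at B3LYP-D3(BJ)/def2-SVP the order is kept in 227 of these, turned round in 8 and too close to call in 82; this pair is among those counted. For a further pair of this class, what the gap is at B3LYP/def2-SVP serves as the estimate at B3LYP-D3(BJ)/def2-SVP, and eight of ten stay within 1.8 kcal/mol of that; the barriers themselves move at least twice as far: 9.3 kcal/mol in the median against 0.6 kcal/mol; these numbers are on the change of level alone, not on how true either level is. This pair's own move of the gap, 1.2 kcal/mol, lies within the 1.8 kcal/mol that covers eight cases of ten; the order of the two holds, with the hydrogen member the lower at B3LYP/def2-SVP as at B3LYP-D3(BJ)/def2-SVP.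

How often such an estimate holds was counted on some computed cases of the class; for further cases it may hold less often.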